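What does it do to a proton shift from carbon to nitrogen inside an aziridine ring when the methyl group on the carbon that gives up the hydrogen is replaced by a cyano group? The case consists of two reactions. In the methyl member, `C[C@@H]1[N:7](C)[C@@H:4]1C>>C[C@@H]1[NH+:7](C)[C-:4]1C`, the hydrogen H4 leaves the ring carbon C4 and arrives at the ring nitrogen N7, which is bonded directly to C4. C4-H4 breaks and N7-H4 forms, and the three reacting atoms close a ring of three at the transition state. As drawn, the product carries a negative formal charge on C4 and a positive one on N7. The cyano member, `C[C@@H]1[N:7](C)[C@@H:4]1C#N>>C[C@@H]1[NH+:7](C)[C-:4]1C#N`, is the same step with a cyano group on C4 in place of the methyl group. The varied group thus sits on an atom that gives up a bond, and on the atom that bears the negative formal charge in the product.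

Three questions are open. How high is the barrier in each member? Does the transition state change its geometry? Where does the step end in energy?

For what follows, energies are given in electronic energy at ωB97M-V/def2-TZVP//B3LYP-D3(BJ)/def2-SVP in the gas phase, unless something else is named, and a barrier is counted from the minimum at the reactant end of the path. On the barrier, the calculation gives that going from the methyl member to the cyano member lowers the barrier in electronic energy above the minimum at the reactant end of the path at ωB97M-V/def2-TZVP//B3LYP-D3(BJ)/def2-SVP in the gas phase by 3.3 kcal/mol, from 76.9 kcal/mol to 73.6 kcal/mol.

The group stands on C4. C4-H4 is the bond to ask about at the saddle point, and then N7-H4. A word on the measure is needed here: bond orders are Wiberg bond orders in the IAO basis, at B3LYP-D3(BJ)/def2-SVP. According to the calculation, the two members are about the same in the N7-H4 distance, the C4-H4 distance, the mean share of their change in bond order that the two forming and breaking bonds have made and the synchronicity, all at the transition state. As for the place of the saddle point along the path, the transition state is central in both members.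

There remains the end of the step, the species drawn with the charge on C4: `C[C-]1[C@H](C)[NH+]1C` in one member and `C[C@H]1[C-](C#N)[NH+]1C` in the other. For these the calculation gives that the reaction energy in electronic energy between the minima at the two ends of the path at ωB97M-V/def2-TZVP//B3LYP-D3(BJ)/def2-SVP in the gas phase for the cyano member, 37.9 kcal/mol, is lower than that for the methyl member, 52.3 kcal/mol.

The barriers are also available at the level of the geometries themselves. There the calculation gives a barrier of 78.9 kcal/mol in electronic energy above the minimum at the reactant end of the path at B3LYP-D3(BJ)/def2-SVP in the gas phase for the methyl member. Beside it stands a barrier of 74.0 kcal/mol in electronic energy above the minimum at the reactant end of the path at B3LYP-D3(BJ)/def2-SVP in the gas phase for the cyano member.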